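`[H]/N=[C:6](\[NH-:5])[N@@+:9](C)(N)[CH:1]=C`

Notes to self on the vinyl shift. Two bonds carry it: N5-C1 forms and N9-C1 breaks. The reactant is `[H]/N=[C:6](\[NH-:5])[N@@+:9](C)(N)[CH:1]=C` and the product is `[H]/N=[C:6](\[NH:5][CH:1]=C)[N:9](C)N`.

Reading the reactant as drawn: C1 is the inner carbon of a vinyl group and hangs on N9. N9 bears a formal positive charge and has four substituents, namely C1, a methyl group, an amino group and C6. C6 is the central carbon; it also holds an imine nitrogen through a double bond and N5, which carries one hydrogen and a formal negative charge. So plus and minus sit two bonds apart, with C6 between them. In the product the vinyl group stands on N5, both formal charges are gone, and N9 keeps its methyl group, its amino group and C6.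

C1 moves from one nitrogen on C6 to the other nitrogen on C6. The reacting atoms are C1, N9, C6 and N5, so the transition state closes a ring of four atoms.

Questions to carry along the path. Where in the stretch of bond change does the transition state lie? At that point, which of the two changing bonds has come further? How high is the climb? Does the path have one stage or two?

Conventions, once: bond orders are Wiberg bond orders in the IAO basis, and energies are given in electronic energy at B3LYP-D3(BJ)/def2-SVP in the gas phase, unless something else is named, and a barrier is counted from the minimum at the reactant end of the path.

Shape of the path: the path runs in one stage. For the place of the top, the transition state comes at 20% of the stretch of the path in which the bonds change. The calculation adds that judged by how far the bond changes have come, the transition state is early. As for the two bonds at that top, at the transition state, N9-C1 is less advanced than N5-C1.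

How each bond proceeds can be marked by its midpoint. According to the calculation, N5-C1 is half changed at 21% of the stretch of the path in which the bonds change, and N9-C1 is half changed at 29% of that stretch.

Now the height. The calculation gives a barrier of 31.4 kcal/mol in electronic energy above the minimum at the reactant end of the path at B3LYP-D3(BJ)/def2-SVP in the gas phase. The second level, on the same geometries, gives a barrier of 31.8 kcal/mol in electronic energy above the minimum at the reactant end of the path at ωB97M-V/def2-TZVP//B3LYP-D3(BJ)/def2-SVP in the gas phase.

Next, a look at the molecule between those two midpoints. The thing to check is C1, which here has both nitrogens in reach, and what each contact amounts to in length and bond order. The calculation finds that 26% into the stretch of the path in which the bonds change, the electronic energy at B3LYP-D3(BJ)/def2-SVP in the gas phase stands at 29.1 kcal/mol above the minimum at the reactant end of the path; N5-C1 is 1.69 Å long (bond order 0.70), N9-C1 is 1.71 Å long (0.58).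

From there I want a point on the product side. What to watch now is the distance from C1 to N9 and whatever bond order remains there, beside the length of the bond to N5 and the energy of the whole. The calculation finds that 74% into that stretch the energy stands at -15.5 kcal/mol; N5-C1 is 1.43 Å long (bond order 1.01), N9-C1 is 2.53 Å long (0.03).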